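In the ketene `C[C:1](=[C:9]=O)C(C)C`, C1 carries a methyl group and an isopropyl group and is doubly bonded to C9, which also carries the terminal oxygen. In the aldehyde `CCC[CH:2]=[O:5]`, the carbonyl carbon C2 bears a hydrogen and a propyl chain, and its double bond goes to O5. Two bonds form in this step: C1-C2 forms and C9-O5 forms. C1-C9 drops to a single bond, and C2-O5 drops to a single bond. The product `CCC[C@@H:2]1[O:5][C:9](=O)[C@:1]1(C)C(C)C` contains a four-membered ring. In that product C1 has four carbon neighbours: the methyl group, the isopropyl group, C2 and C9. C9 keeps its terminal oxygen as a carbonyl group and is bonded to O5 as well, while the propyl chain stays on C2.

From these structures the forecaster reasoned that the ketene oxygen would pull electron density through the cumulated system. It reasoned that C9 would thereby gain positive character and that C1 would be the electron-rich end. The forecaster judged that O5 would be the nucleophilic end of the aldehyde and that C2 would be the electrophilic end. The natural pairing was thought to be O5 onto C9 first, with closure of C1 onto C2 next. The forecaster argued that the methyl and isopropyl groups would make C1 a better nucleophile for that second bond. The forecaster pictured one saddle point with two stages: a nucleophilic addition, then a ring closure. It expected C9-O5 to be partly formed at the saddle point and C1-C2 to be hardly started. The forecaster concluded that such a structure would lie at a central position along the path. The forecaster reasoned that the aldehyde oxygen would be a weak nucleophile. It expected the closing ring to offer little relief at the barrier, and it reasoned from these two points to its estimate of the barrier height.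

For the calculation that follows, unless something else is named, an energy here is an electronic energy at B3LYP-D3(BJ)/def2-SVP in the gas phase, and a barrier is counted from the complex of the two partners. Bond orders are Wiberg bond orders in the IAO basis. The place to look at is the top of the climb, with the distances C1-C2 and C9-O5 in view. The transition state comes at 28% of the stretch of the path in which the bonds change. In the computed structure, at 28% of the stretch of the path in which the bonds change the electronic energy at B3LYP-D3(BJ)/def2-SVP in the gas phase is 28.1 kcal/mol above the complex of the two partners, with C1-C2 at 2.36 Å (bond order 0.29), C9-O5 at 1.80 Å (0.42). The climb to this saddle point comes out as a 28.1 kcal/mol barrier in electronic energy above the complex of the two partners at B3LYP-D3(BJ)/def2-SVP in the gas phase, beside a 30.1 kcal/mol barrier in electronic energy above the complex of the two partners at ωB97M-V/def2-TZVP//B3LYP-D3(BJ)/def2-SVP in the gas phase. The blind forecast of 32.0 kcal/mol for the barrier in electronic energy above the complex of the two partners at B3LYP-D3(BJ)/def2-SVP in the gas phase was 3.9 kcal/mol too high. For the place of the saddle point on the path, the blind forecast that the transition state would be central does not hold: judged by how far the bond changes have come, the transition state is early. The product end of the stretch comes next, with the same two bonds in view. Further on, at 99% of the stretch of the path in which the bonds change the electronic energy at B3LYP-D3(BJ)/def2-SVP in the gas phase is 6.1 kcal/mol below the complex of the two partners, with C1-C2 at 1.63 Å (bond order 0.91), C9-O5 at 1.38 Å (1.00). How many stages does the path run through, and do the two new bonds change together or one after the other? The blind forecast that the path would run in two stages does not hold: the path has a single stage. As for the sequence, the forecast that C9-O5 would change before C1-C2 along the path has the numbers leaning in its favour: they put C9-O5 ahead at the saddle point, though not by enough on every measure for a firm call.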